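`CC(C)[C:5]#[N+:4][O-:6].C[C:2]([N+](=O)[O-])=[CH2:7]`

I start with the ring in which the bonds change: C5, N4, O6, C2 and C7, five atoms at the transition state. Three of them come from `CC(C)[C:5]#[N+:4][O-:6]`, where C5 carries the isopropyl group and O6 has the formal negative charge. Two come from `C[C:2]([N+](=O)[O-])=[CH2:7]`, where C2 carries a methyl group and the nitro group, and C7 is the methylene end. I pair the ends. C5-C7 forms. O6-C2 forms. C5-N4 drops to a double bond. C7-C2 drops to a single bond. That gives `CC(C)[C:5]1=[N:4][O:6][C@:2](C)([N+](=O)[O-])[CH2:7]1`, a five-membered ring as drawn.

Now the questions. How high is the saddle point? And which number do I mean when I say "the barrier"? I fix a convention before anything else: energies are given in electronic energy at ωB97M-V/def2-TZVP//B3LYP-D3(BJ)/def2-SVP in the gas phase, unless something else is named, and a barrier is counted from the separated molecules.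

In that convention the calculation finds a 10.0 kcal/mol barrier in electronic energy above the separated molecules at ωB97M-V/def2-TZVP//B3LYP-D3(BJ)/def2-SVP in the gas phase. That is my reference.

Next I walk through the kinds of energy. Zero-point energy is the vibrational energy that a molecule keeps even in its ground vibrational state. With it included I get a 10.8 kcal/mol barrier in electronic energy with zero-point energy above the separated molecules at ωB97M-V/def2-TZVP//B3LYP-D3(BJ)/def2-SVP in the gas phase. The thermal step comes next, and it yields a 10.4 kcal/mol barrier in enthalpy above the separated molecules at ωB97M-V/def2-TZVP//B3LYP-D3(BJ)/def2-SVP in the gas phase. Then the free energy. Here the same saddle point stands at a 23.4 kcal/mol barrier in free energy (harmonic, 1 atm) above the separated molecules at ωB97M-V/def2-TZVP//B3LYP-D3(BJ)/def2-SVP in the gas phase. What does that step amount to by itself? On the geometry's own level, going from electronic energy to free energy (harmonic, 1 atm) at B3LYP-D3(BJ)/def2-SVP in the gas phase raises the barrier, counted from the separated molecules, by 13.4 kcal/mol. I treat the low modes differently and arrive at a 24.1 kcal/mol barrier in free energy (low modes after Grimme, 1 atm) above the separated molecules at ωB97M-V/def2-TZVP//B3LYP-D3(BJ)/def2-SVP in the gas phase. I change the standard state as well, and the computed value is a 22.2 kcal/mol barrier in free energy (low modes after Grimme, 1 M) above the separated molecules at ωB97M-V/def2-TZVP//B3LYP-D3(BJ)/def2-SVP in the gas phase.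

Now I keep the geometries and change the level. Side by side, the barrier in electronic energy above the separated molecules in the gas phase, always with the saddle point and the minima on both sides as optimised at B3LYP-D3(BJ)/def2-SVP, comes to 4.9 kcal/mol at B3LYP-D3(BJ)/def2-SVP, 11.4 kcal/mol at B3LYP/6-31G(d), 4.1 kcal/mol at B3LYP-D3(BJ)/6-31G(d), 12.7 kcal/mol at M06-2X/def2-TZVP and 10.0 kcal/mol at ωB97M-V/def2-TZVP. I take the shifts against the geometry's own level one at a time. To begin, in electronic energy in the gas phase, the change from B3LYP-D3(BJ)/def2-SVP to B3LYP/6-31G(d)//B3LYP-D3(BJ)/def2-SVP raises the barrier, counted from the separated molecules, by 6.5 kcal/mol. With the correction kept, in electronic energy in the gas phase, the change from B3LYP-D3(BJ)/def2-SVP to B3LYP-D3(BJ)/6-31G(d)//B3LYP-D3(BJ)/def2-SVP moves the barrier, counted from the separated molecules, by 0.9 kcal/mol, which counts as about the same. For the third, in electronic energy in the gas phase, the change from B3LYP-D3(BJ)/def2-SVP to M06-2X/def2-TZVP//B3LYP-D3(BJ)/def2-SVP raises the barrier, counted from the separated molecules, by 7.7 kcal/mol.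

The medium is what remains. I begin with acetonitrile. In one model, going from the gas phase to a conductor-like polarizable continuum model of acetonitrile at B3LYP-D3(BJ)/def2-SVP, in electronic energy, moves the barrier, counted from the separated molecules, by 1.0 kcal/mol, which counts as about the same. In the other model, going from the gas phase to the SMD (solvation model based on density) continuum model of acetonitrile at B3LYP-D3(BJ)/def2-SVP, in electronic energy, moves the barrier, counted from the separated molecules, by 0.5 kcal/mol, which counts as about the same. Then toluene, again in both models. For the continuum of the conductor-like type, going from the gas phase to a conductor-like polarizable continuum model of toluene at B3LYP-D3(BJ)/def2-SVP, in electronic energy, moves the barrier, counted from the separated molecules, by 0.6 kcal/mol, which counts as about the same. And finally, going from the gas phase to the SMD (solvation model based on density) continuum model of toluene at B3LYP-D3(BJ)/def2-SVP, in electronic energy, raises the barrier, counted from the separated molecules, by 1.2 kcal/mol.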